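At first sight of the structures the forecaster thought of the substituents, and it reasoned that they should set the polarity of the step. The reaction as drawn is `COC(=O)[C:5](C)=[N+:3]=[N-:9].CO[C:8]#[C:2]C>>COC(=O)[C@:5]1(C)[N:3]=[N:9][C:2](C)=[C:8]1OC`. As drawn, from left to right, this step is a 1,3-dipolar cycloaddition of a diazo compound to an alkyne. Partner A is `COC(=O)[C:5](C)=[N+:3]=[N-:9]`, which bears N3, C5 and N9, and partner B is `C[C:2]#[C:8]OC`, which bears C2 and C8. C5 carries the ester group and a methyl group, C8 carries the methoxy group, and C2 carries a methyl group. The bonds C5-C8 and N9-C2 form. The drawn product has a ring of five atoms, in which N3 is double-bonded to N9 and C2 is double-bonded to C8.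

The forecaster mistakenly argued that the ester and methyl groups on C5 would make that carbon electrophilic and would leave N9 as the nucleophilic end of the diazo unit, whereas the nucleophilic end of a diazo compound is the carbon. In the forecaster's view the methoxy group would make C8 the electron-poor end of the triple bond and C2 the electron-rich end. From its mistaken premise about the diazo unit, the forecaster concluded that pairing C5 with C8 and N9 with C2 would be a mismatch, with supposedly electrophilic carbon facing electron-poor carbon and supposedly nucleophilic nitrogen facing electron-rich carbon. The forecaster reasoned that the stabilising interaction between the partners would be weak for such a pairing and that the barrier would reflect this. The forecaster assumed that the s-trans ester group would neither compress nor greatly lengthen the forming bonds. The forecaster concluded that the new ring would be partly formed at the transition state and that the transition state would be central.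

In the calculation, the path has a single stage. At the transition state the reacting atoms form a ring of five atoms, and the carbonyl group on C5 is s-trans, with its oxygen on the side of its bond to C5 away from the double bond C5-N3. The optimised structure has C5-C8 at 2.22 Å at the transition state. The forecast of 2.25 Å for C5-C8 was 0.03 Å too long, which counts as a hit. The nitrogen-carbon contact of the same structure shows N9-C2 at 2.32 Å. The forecast of 2.45 Å for N9-C2 was 0.13 Å too long, which counts as a hit. The product structure has C5-C8 at 1.50 Å at the product end of the path and N9-C2 at 1.43 Å.

Lengths are one measure of the structure, and bond orders are a second. The bond orders are of Wiberg's kind, in the IAO basis and the charges are IAO charges, at B3LYP-D3(BJ)/def2-SVP. The forming bonds show a bond order of 0.28 for C5-C8 at the transition state and a bond order of 0.25 for N9-C2. Within the partners the computed structure has a bond order of 1.23 for C5-N3, a bond order of 2.40 for C8-C2 and a bond order of 2.31 for N3-N9. C5-C8 has covered 29% of the way to its product bond order, and N9-C2 has covered 22% of the way to its product bond order. On average the two forming bonds stand at 26% of their change in bond order. As to the look of the transition state, the blind forecast that the transition state would be central does not hold: this is an early transition state.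

The frontier orbitals of the two partners come next. The calculation places the HOMO of partner A at -6.4 eV at B3LYP-D3(BJ)/def2-SVP and the LUMO of partner A at -1.8 eV at B3LYP-D3(BJ)/def2-SVP. Opposite them stand the HOMO of partner B at -6.2 eV at B3LYP-D3(BJ)/def2-SVP and the LUMO of partner B at 1.5 eV at B3LYP-D3(BJ)/def2-SVP. The gap from the HOMO of partner A to the LUMO of partner B at B3LYP-D3(BJ)/def2-SVP, 7.9 eV, is larger than the gap from the HOMO of partner B to the LUMO of partner A at B3LYP-D3(BJ)/def2-SVP, 4.4 eV.

The charges on the reacting atoms are best read in pairs. The diazo carbon appears as C5 with a charge of -0.11 e at the reactant end of the path and as C5 with a charge of -0.02 e at the transition state. The terminal nitrogen appears as N9 with a charge of -0.10 e at the reactant end of the path and as N9 with a charge of -0.07 e at the transition state. On the alkyne, the oxygen-bearing carbon appears as C8 with a charge of 0.11 e at the reactant end of the path and as C8 with a charge of 0.09 e at the transition state. Its neighbour appears as C2 with a charge of -0.15 e at the reactant end of the path and as C2 with a charge of -0.15 e at the transition state. For the molecules as wholes, partner A has given up 0.08 e of charge at the transition state, and partner B has taken up 0.08 e of charge at the transition state.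

The energies need a convention. Unless something else is named, an energy here is an electronic energy at ωB97M-V/def2-TZVP on geometries from B3LYP-D3(BJ)/def2-SVP in the gas phase and a barrier is counted from the complex of the two partners. Reaching the geometry of the saddle point takes 18.9 kcal/mol of electronic energy to distort partner A into its transition-state shape at B3LYP-D3(BJ)/def2-SVP in the gas phase. Partner B needs 12.0 kcal/mol of electronic energy to distort partner B into its transition-state shape at B3LYP-D3(BJ)/def2-SVP in the gas phase. Against these costs stands an electronic interaction energy of -16.7 kcal/mol between the two distorted partners at the transition state at B3LYP-D3(BJ)/def2-SVP in the gas phase. The whole step comes with a reaction energy of -50.1 kcal/mol in electronic energy between the minima at the two ends of the path at ωB97M-V/def2-TZVP//B3LYP-D3(BJ)/def2-SVP in the gas phase. The height of the pass remains, and it comes from two starting points. One value is a barrier of 14.1 kcal/mol in electronic energy above the separated molecules at B3LYP-D3(BJ)/def2-SVP in the gas phase. The other is a barrier of 24.6 kcal/mol in electronic energy above the complex of the two partners at ωB97M-V/def2-TZVP//B3LYP-D3(BJ)/def2-SVP in the gas phase. The blind forecast of 24.0 kcal/mol for the barrier in electronic energy above the complex of the two partners at ωB97M-V/def2-TZVP//B3LYP-D3(BJ)/def2-SVP in the gas phase was 0.6 kcal/mol too low, which counts as a hit.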